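I start at the reactant end of the path, before any bond has started to change. Two ketenes stand there, each one whole, and the reaction as drawn is `O=[C:8]=[CH:9]F.CC(C)=[C:7]=[O:3]>>CC(C)=[C:7]1[C@H:9](F)[C:8](=O)[O:3]1`. As drawn, from left to right, this step is a [2+2] cycloaddition of two ketenes to a 4-alkylidene beta-lactone (the diketene type).

Take the left-hand molecule, `O=[C:8]=[CH:9]F`, which is fluoroketene. Its central carbon is C8, which carries a doubly bonded oxygen and is double-bonded on its other side to C9. C9 carries one fluorine and one hydrogen. The right-hand molecule, `CC(C)=[C:7]=[O:3]`, is dimethylketene. Its central carbon is C7, double-bonded on one side to its oxygen, O3, and on the other to a carbon that carries two methyl groups.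

So the substituents on the reacting atoms are easy to list. C9 has the fluorine and the hydrogen directly on it. C7 has the two methyl groups one atom away. C8 carries only its own oxygen beyond C9, and O3 is attached to C7 alone.

Now the pencil work on the bonds. C9-C7 forms: the fluorine-bearing carbon of one ketene joins the central carbon of the other. C8-O3 forms: the central carbon of the fluoroketene joins the oxygen of the dimethylketene. C9-C8 drops to a single bond. C7-O3 drops to a single bond as well.

The product is `CC(C)=[C:7]1[O:3][C:8](=O)[C@H:9]1F`. As drawn, it contains a four-membered ring of three carbons and one oxygen. Going round that ring, the atoms run C7, C9, C8, O3 and back to C7. C7 keeps its double bond to the carbon with the two methyl groups, and that carbon now stands outside the ring and takes no new bond. C9 ends as a ring carbon with its fluorine and hydrogen, and it is the one stereocentre drawn in the product. Of the two ketene oxygens, O3 goes into the ring and the other stays on C8 as the carbonyl oxygen.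

Energies are electronic, at B3LYP-D3(BJ)/def2-SVP in the gas phase, counted from the complex of the two partners; how far a bond has come means the share made of its change in Wiberg bond order between the path's two ends. The barrier comes to 16.5 kcal/mol, the reaction energy to -39.0 kcal/mol. The saddle point has C9-C7 at 2.05 Å (bond order 0.35) and C8-O3 at 2.18 Å (bond order 0.19). On the mean the two forming bonds have come 27% of their way at the saddle point; the 251 steps of its class computed alike show a median of 33%, eight of ten between 26% and 44%: this step lies at the lower edge of that span, within a point of its end. Halved at the median of their reaction energies, -30.8 kcal/mol, these steps show a median of 28% at the saddle points of the more downhill half and of 39% in the other half: in this class the bonds have come less far at the saddle points of the more downhill steps; this step is of the more downhill half. Three classes, computed alike and ordered by their median reaction energies, each with that median and, behind it, the median of how far the bonds have come at its saddle points: 196 steps of the kind a retro-Diels-Alder loss of dinitrogen from the bicyclic adduct of an azine and an alkene: -35.2 kcal/mol, 39%; this step's own class, 251 steps: -30.8 kcal/mol, 33%; 42 steps of the kind a Chugaev elimination: +2.6 kcal/mol, 45%. In 97 of every 100 steps of this step's class the bond that stands in C9-C7's place is further along at the saddle point than the one in C8-O3's, in 0 the other way round; in 3 the two are level or no call can be made; in this step C9-C7 is the further along. Eight of ten or more of the steps of this step's class keep within 11 points of its median; allow for as much on a next step of the class; less far the more downhill that next step is.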